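Bonds to make and break, by atom label, from `C[CH2:1][OH:6].C/[CH:7]=[N:4]/c1ccc(F)cc1>>C[CH:1]=[O:6].C[CH2:7][NH:4]c1ccc(F)cc1`. The step drawn here, read from left to right, is an uncatalysed transfer of two hydrogens from an alcohol to an imine. Made: H1-C7 and H6-N4. Broken: H1-C1 and O6-H6. Note to self: keep the two moving hydrogens apart, H1 being the one on carbon and H6 the one on oxygen. H1 passes from C1 to C7, and H6 passes from O6 to N4. The alcohol is ethanol: C1 carries a methyl group, O6, H1 and one further hydrogen. The imine has a methyl group and one hydrogen on C7, a double bond from C7 to N4, and on N4 a benzene ring with fluorine para to N4. C1-O6 rises to a double bond, giving acetaldehyde with O6 as its carbonyl oxygen. C7-N4 drops to a single bond, giving the amine, where C7 carries the former H1 beside its methyl group and its own hydrogen, and N4 carries the former H6 beside the ring. Nothing was optimised in a solvent model: the gas-phase geometries are kept, and the energy in such a model is computed on them as they are; the barriers told here are electronic energies, all at B3LYP-D3(BJ)/def2-SVP; every barrier is taken from the separated molecules. For this step the calculation gives a barrier of 17.1 kcal/mol in the gas phase and of 18.2 kcal/mol in a conductor-like polarizable continuum model of toluene; that makes a shift of +1.1 kcal/mol. With 167 steps of this class counted, the same change of medium shifts the barrier by +0.8 kcal/mol in the median, and by +0.4 kcal/mol to +1.1 kcal/mol in eight of ten; this step, itself counted, lies at the upper edge of that span. Turning to a further step of this class, to get the barrier in the conductor-like model of toluene, add 0.8 kcal/mol to the one in the gas phase, plus or minus 0.4 kcal/mol (so far does the span reach from its median); what the margin covers is the shift's spread among the counted steps, not a model's error. For the step at hand, 17.1 kcal/mol plus 0.8 kcal/mol gives 17.9 kcal/mol, and the calculation in the conductor-like model of toluene has 18.2 kcal/mol, so that 0.3 kcal/mol lies between the two, inside the margin; without the 0.8 kcal/mol of the rule the gap is 1.1 kcal/mol. B3LYP-D3(BJ)/def2-SVP puts this step's gas-phase barrier too low: on the same geometries ωB97M-V/def2-TZVP gives 28.1 kcal/mol.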